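`C[Si](C)(C)[CH:9]=[N+:4]=[N-:1].C1[CH:8]=[CH:5]1`

Two bonds have to be made, C9-C8 and N1-C5, in the reaction `C[Si](C)(C)[CH:9]=[N+:4]=[N-:1].C1[CH:8]=[CH:5]1>>C[Si](C)(C)[C@@H:9]1[N:4]=[N:1][C@H:5]2C[C@@H:8]12`. No bond has to break outright: C9-N4 drops to a single bond, and C8-C5 drops to a single bond. N4-N1 is drawn as a double bond on both sides. One partner is a diazo compound: C9 carries one hydrogen and the trimethylsilyl group and is joined by a double bond to N4, which bears the formal positive charge; N4 is joined in turn to the terminal nitrogen N1, which bears the formal negative charge. The other partner is cyclopropene, a three-membered ring in which C8 and C5 share the double bond and the third ring atom is an unlabelled methylene carbon. Each of C8 and C5 carries one hydrogen and is bonded to that methylene carbon, so the two alkene carbons are equivalent as drawn, and pairing C9 with C8 or with C5 gives the same connectivity. The chain C9, N4, N1 has two ends, and the double bond has two carbons, so each end of the chain meets one alkene carbon: C9 bonds to C8, and N1 bonds to C5. Both new bonds belong to the same step, a cycloaddition. At the saddle point the reacting atoms C9, N4, N1, C5 and C8 form a ring of five atoms. In the product as drawn, C9, N4, N1, C5 and C8 make up a five-membered ring, and C5, C8 and the methylene carbon make up a three-membered ring; the two rings share C5-C8. N4 and N1 carry no formal charge there, and C9, C5 and C8 are drawn as stereocentres. Nothing is expelled: the product holds every atom of both partners, the two nitrogens included. How high is the barrier to this step? Energies are electronic, at B3LYP-D3(BJ)/def2-SVP; the barrier is counted from the complex of the two partners; each number in a solvent rests on single points at the gas-phase geometries and is set against the gas phase; 0.5 kcal/mol or less counts as about the same. The calculation finds a barrier of 11.9 kcal/mol in the gas phase for this cycloaddition. In the conductor-like model acetonitrile lowers the barrier by 0.2 kcal/mol and toluene lowers it by 0.1 kcal/mol: both count as about the same as in the gas phase. In SMD acetonitrile lowers the barrier by 0.3 kcal/mol and toluene lowers it by 0.1 kcal/mol: both count as about the same as in the gas phase. Which of the two continuum models is used, the conductor-like one or SMD, moves the barrier by no more than 0.5 kcal/mol for either solvent. By charge is meant the IAO charge. The labelled atoms are C9 with its trimethylsilyl group, the two nitrogens N4 and N1, and the alkene carbons C8 and C5: at them C9-C8 and N1-C5 form, C9-N4 drops to a single bond, C8-C5 drops to a single bond, and N4-N1 is drawn as a double bond on both sides. The labelled atoms bear 0.19 e less charge, whatever its sign, at the transition state than at the reactant end of the path. In every 100 steps computed alike whose labelled atoms bear over 0.10 e less charge, signs aside, at the transition state, acetonitrile in the conductor-like model lowers the barrier in 31, raises it in 33 and leaves it about the same in 36: this step belongs to the 36 with about the same barrier; in SMD acetonitrile leaves this step's barrier about the same.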